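`C[Si](C)(C)O[CH2:9][CH2:7][Se@@:5](C)=[O:8]`

Which bonds have to be made and broken here, among H9, O8, C9, C7 and Se5? You can read them off the reaction as drawn: `C[Si](C)(C)O[CH2:9][CH2:7][Se@@:5](C)=[O:8]>>C[Se:5][OH:8].C[Si](C)(C)O[CH:9]=[CH2:7]`. The step drawn here, read from left to right, is a selenoxide syn elimination.

Start with the list. H9-O8 forms. H9-C9 breaks, and C7-Se5 breaks as well. C9-C7 rises to a double bond, and Se5-O8 drops to a single bond. That makes one bond formed and two broken, and two bonds that change their order, all in the same step.

Now take the reactant, `C[Se@@:5](=[O:8])[CH2:7][CH2:9]O[Si](C)(C)C`, atom by atom, and you will see where each of those bonds lies. What does Se5 carry? It has three partners: a methyl group, O8 and C7, and it is drawn as a stereocentre. O8 has one partner, Se5, drawn with a double bond. C7 is a methylene carbon, bonded to Se5 on one side and to C9 on the other, and it carries nothing beyond its two hydrogens. C9 has two hydrogens as well, one of them H9, and it also bears the trimethylsilyloxy group, whose silicon holds three methyl groups.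

So what stands at the reacting atoms? On the selenium you have the methyl group, and on the carbon that gives up H9 you have the trimethylsilyloxy group.

Where does H9 go? It passes from C9 to O8, the oxygen on selenium. And where does the selenium go? Once C7-Se5 is broken, Se5 leaves the chain, taking its methyl group and O8 with it. That gives you one product, `C[Se:5][OH:8]`, in which O8 is bonded to Se5 and to the former H9, and Se5 has two partners and no stereo mark.

What remains of the chain? You are left with the other product, `[CH2:7]=[CH:9]O[Si](C)(C)C`, an alkene with the trimethylsilyloxy group on C9 and a methylene end at C7. One molecule goes in and two come out. The methyl group on Se5 and the whole trimethylsilyloxy group pass through the step with their own bonds as drawn in the reactant.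

A bond's progress is the share made of its change in Wiberg bond order from end to end of the path; the energies, electronic, in the gas phase, at B3LYP-D3(BJ)/def2-SVP, count from the minimum at the reactant end of the path. This step's barrier is 22.0 kcal/mol and its reaction energy -9.0 kcal/mol. At the saddle point H9-O8 measures 1.32 Å (bond order 0.37), H9-C9 measures 1.30 Å (bond order 0.51) and C7-Se5 measures 2.52 Å (bond order 0.44). There the three forming and breaking bonds have come 46% of their way on the mean; in its class, 35 steps computed alike, the median is 46% and eight of ten lie between 44% and 48%: this step lies inside that span. These steps split at their median reaction energy, -6.7 kcal/mol: the more downhill half has its saddle points at a median of 46%, the other half at 47%: within a point of each other: in this class the two halves do not part; this step is of the more downhill half. Three classes, computed alike and ordered by their median reaction energies, each with that median and, behind it, the median of how far the bonds have come at its saddle points: 357 steps of the kind a 1,3-dipolar cycloaddition of a nitrile sulfide to an alkyne: -75.0 kcal/mol, 18%; this step's own class, 35 steps: -6.7 kcal/mol, 46%; 382 steps of the kind a cheletropic loss of carbon monoxide from a cyclic ketone to a diene: +28.9 kcal/mol, 58%. In this step's class the bonds have come within 2 points of the class's median in eight of ten or more of the steps: so much to allow for on a next step of the class. On the same geometries the more reliable ωB97M-V/def2-TZVP gives this step a barrier of 30.4 kcal/mol. At ωB97M-V/def2-TZVP the median reaction energy for the 1,3-dipolar cycloaddition of a nitrile sulfide to an alkyne would be about -83 kcal/mol in place of -75.0 kcal/mol.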